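Question: for the reaction `[C-:4]#[O+:5].N[N:2](O)[CH:9]=O>>N[N:2](O)[C:4](=[O:5])[CH:9]=O`, what would one forecast from the structures alone for the barrier, for the changing bonds and for the look of the transition state, and what does the calculation give?

The forecaster thought at once of an insertion. It pictured the carbon C4 of `[C-:4]#[O+:5]` slipping in between N2 and the formyl carbon C9 of `N[N:2](O)[CH:9]=O`. As drawn, the bond N2-C9 breaks, the bonds N2-C4 and C4-C9 form, and the product is the single molecule `N[N:2](O)[C:4](=[O:5])[CH:9]=O`. The three reacting atoms N2, C4 and C9 make up a three-membered ring at the saddle point.

The forecaster reasoned that the carbon end of the small reactant would supply the electron pair for the bond to C9. It argued that the formyl group would have to migrate within a tight three-atom arrangement. In the forecaster's view the amide bond is a strong one, and it expected this bond to be largely broken before C4 could hold C9 well. The forecaster thought that the multiple bond between C4 and O5 would be only partly converted at that point. On these two counts it expected a costly transition state with a high barrier. N2-C9 should therefore be stretched well beyond its length in the reactant. The forming C4-C9 bond should still be long, to about the same degree. The forecaster judged the bond breaking to be the dominant task and the new carbon-carbon bond the slowest to develop, so it expected a late transition state.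

The RGD1 data set reports no path followed from this saddle point at a DFT level; it assigned the saddle point to this reaction with a trained classifier. The saddle point and the energies are the set's: electronic energies at B3LYP-D3/TZVP in the gas phase, each side as the set optimised it, each molecule on its own. Ours, at B3LYP-D3(BJ)/def2-SVP on the set's geometries, are the bond orders (Wiberg, IAO basis) and the IAO charges.

Geometry comes before energy. The optimised saddle point has C4-C9 measuring 1.56 Å at the transition state. On this new carbon-carbon contact, the forecast of 1.98 Å for C4-C9 came out 0.42 Å too long. The amide bond appears in the same structure with N2-C9 measuring 1.69 Å. The forecast of 2.02 Å for N2-C9 came out 0.33 Å too long. The third side of the ring shows N2-C4 measuring 1.79 Å.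

The bond orders say how far each bond has changed at that point: C4-C9 has made 89% of its change in bond order, N2-C4 has made 47% of its change in bond order, and N2-C9 has made 51% of its change in bond order. The guess that the new carbon-carbon bond would trail the bond breaking and be the slowest to develop does not hold: it is the furthest along. On average the three forming and breaking bonds stand at 62% of their change in bond order. As to where the saddle point stands between the two sides, the blind forecast that the transition state would be late holds: the transition state is late.

Now the energies. Between reactants and product the calculation finds a reaction energy that comes to -0.1 kcal/mol. The back reaction meets a reverse barrier of 49.8 kcal/mol above the product. In the forward direction the computed result is a 49.8 kcal/mol barrier above the separate reactants. For this quantity, the blind forecast of 48.0 kcal/mol for the barrier came out 1.8 kcal/mol too low, which counts as a hit.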